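`C[SiH:2](C)[C:3](c1cccnc1)=[O:7]`

Two groups flank the carbonyl carbon C3 in the reactant, `C[SiH:2](C)[C:3](c1cccnc1)=[O:7]`: a dimethylsilyl group, bonded through Si2, and a pyridine ring, bonded through the ring carbon meta to the nitrogen. The product is `C[SiH:2](C)[O:7][C:3]c1cccnc1`. As drawn, from left to right, this step is a 1,2-shift of silicon from carbon to oxygen in an acylsilane. In the reactant, Si2 bears two methyl groups and one hydrogen beside its bond to C3. O7 there is a terminal oxygen, double-bonded to C3, and C3 has three neighbours. On the product side, Si2-O7 is a new bond, joining the silicon to the oxygen. Si2-C3 is lost. C3-O7 drops to a single bond. O7 in the product is a bridging oxygen with two single bonds, one to Si2 and one to C3. C3 has two neighbours there, O7 and the ring carbon, and it carries no hydrogen. The product is a carbene, with C3 as its carbene carbon, bearing a dimethylsilyloxy group and the pyridine ring. Neither molecule carries a formal charge as drawn. Geometries, harmonic frequencies and energies are all computed at B3LYP-D3(BJ)/def2-SVP in the gas phase; throughout this class one molecule becomes another; both reaction energies are differences between the reactant and the product, each at its lowest located minimum, product side less reactant side. The electronic reaction energy of this step, 30.8 kcal/mol, becomes 30.0 kcal/mol with zero-point energy: the correction amounts to -0.8 kcal/mol. The correction is a change in zero-point energy, the energy that every vibration keeps even at absolute zero: no molecule is gained or lost here, so the correction reflects stiffer or softer vibrations, not more or fewer of them. For the 14,077 computed steps of whatever class in which one molecule becomes another, the largest with 26 non-hydrogen atoms, the median of the corrections is 0.0 kcal/mol and four in five fall between -0.9 kcal/mol and +1.8 kcal/mol; for a step whose class is not counted, that gives: the electronic reaction energy as it stands, margin 1.8 kcal/mol. For the 105 steps counted in this class alone the correction has a median of -0.7 kcal/mol and spans -0.9 kcal/mol to -0.3 kcal/mol in four cases of five; this step's own correction lies inside that range. Knowing the class sharpens the estimate: take 0.7 kcal/mol off the electronic reaction energy of a further step to reach the one with zero-point energy, margin 0.4 kcal/mol, as far as that range reaches from the median; the two margins come from how far the corrections scatter; the error of the level itself is in neither. Here the rule by the count of molecules leaves 30.8 kcal/mol as it stands, and the calculation gives 30.0 kcal/mol: a gap of 0.8 kcal/mol, inside that rule's margin of 1.8 kcal/mol. By the class's rule the estimate is 30.8 kcal/mol less 0.7 kcal/mol, or 30.1 kcal/mol: a gap of 0.1 kcal/mol to the computed 30.0 kcal/mol, inside that rule's margin of 0.4 kcal/mol; on this step the class's rule is the closer of the two.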